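In `F[c:3]1nc[cH:7][n:5][n:9]1` the fluorine sits on C3, and C3 is bonded to N9. C7 carries a hydrogen and is bonded to N5, while N5 and N9 are bonded to each other. The ring has six members, and its third nitrogen stands between C3 and the ring carbon next to C7. In `COc1ccc(C[C:4]#[CH:1])cc1` the alkyne end C1 carries a hydrogen, and C4 carries the methylene group that links it to the methoxyphenyl ring. The reaction as drawn is `F[c:3]1nc[cH:7][n:5][n:9]1.COc1ccc(C[C:4]#[CH:1])cc1>>COc1ccc(C[c:4]2[c:3](F)nc[cH:7][cH:1]2)cc1.[N:5]#[N:9]`. C3-C4 and C7-C1 form, C3-N9 and N5-C7 break, and N5 with N9 leaves as `N#N`. The new six-membered ring of `COc1ccc(C[c:4]2[cH:1][cH:7]cn[c:3]2F)cc1` has one nitrogen, with the fluorine on C3 and the methylene group on the neighbouring C4. The saddle point and the minima on both sides were optimised at B3LYP-D3(BJ)/def2-SVP in the gas phase. The step drawn here, read from left to right, is a Diels-Alder reaction of a triazine or pyridazine with an alkyne in which dinitrogen leaves in the same kinetic step. From the saddle point the path followed at this level leads down to the aromatic ring and dinitrogen and passes the bicyclic adduct's geometry without stopping at a minimum. How high is the barrier on these structures, and what does each further level give for the same saddle point? Energies are given in electronic energy at B3LYP-D3(BJ)/def2-SVP in the gas phase and a barrier is counted from the separated molecules, unless something else is named. The step on its optimised structures has a barrier that comes to 18.2 kcal/mol in electronic energy above the separated molecules at B3LYP-D3(BJ)/def2-SVP in the gas phase. The overall change between the two sides is a -101.4 kcal/mol reaction energy in electronic energy between the separate, relaxed molecules of the two sides at B3LYP-D3(BJ)/def2-SVP in the gas phase. Each further level is a single point on these same structures. The first of them brings a barrier that comes to 24.7 kcal/mol in electronic energy above the separated molecules at B3LYP/6-31G(d)//B3LYP-D3(BJ)/def2-SVP in the gas phase. Beside that barrier stands a -98.2 kcal/mol reaction energy in electronic energy between the separate, relaxed molecules of the two sides at B3LYP/6-31G(d)//B3LYP-D3(BJ)/def2-SVP in the gas phase. From B3LYP-D3(BJ)/def2-SVP to B3LYP/6-31G(d)//B3LYP-D3(BJ)/def2-SVP the barrier, counted from the separated molecules, rises by 6.5 kcal/mol; both barriers are in electronic energy in the gas phase. Two further levels differ from each other in basis set alone, and the smaller name of the pair comes first in the sequence below. The calculation next yields a barrier that comes to 15.3 kcal/mol in electronic energy above the separated molecules at PBE0-D3(BJ)/def2-SVP//B3LYP-D3(BJ)/def2-SVP in the gas phase. The two sides are then separated by a -102.4 kcal/mol reaction energy in electronic energy between the separate, relaxed molecules of the two sides at PBE0-D3(BJ)/def2-SVP//B3LYP-D3(BJ)/def2-SVP in the gas phase. From B3LYP-D3(BJ)/def2-SVP to PBE0-D3(BJ)/def2-SVP//B3LYP-D3(BJ)/def2-SVP the barrier, counted from the separated molecules, falls by 2.9 kcal/mol; both barriers are in electronic energy in the gas phase. With the other basis set, the step has a barrier that comes to 18.4 kcal/mol in electronic energy above the separated molecules at PBE0-D3(BJ)/def2-TZVP//B3LYP-D3(BJ)/def2-SVP in the gas phase. Its counterpart for the whole reaction is a -99.8 kcal/mol reaction energy in electronic energy between the separate, relaxed molecules of the two sides at PBE0-D3(BJ)/def2-TZVP//B3LYP-D3(BJ)/def2-SVP in the gas phase. From B3LYP-D3(BJ)/def2-SVP to PBE0-D3(BJ)/def2-TZVP//B3LYP-D3(BJ)/def2-SVP the barrier, counted from the separated molecules, moves by 0.2 kcal/mol: the two values count as about the same; both barriers are in electronic energy in the gas phase. One level remains, and it brings a barrier that comes to 25.6 kcal/mol in electronic energy above the separated molecules at ωB97X-D/def2-TZVP//B3LYP-D3(BJ)/def2-SVP in the gas phase. For the whole reaction it gives a -101.3 kcal/mol reaction energy in electronic energy between the separate, relaxed molecules of the two sides at ωB97X-D/def2-TZVP//B3LYP-D3(BJ)/def2-SVP in the gas phase. From B3LYP-D3(BJ)/def2-SVP to ωB97X-D/def2-TZVP//B3LYP-D3(BJ)/def2-SVP the barrier, counted from the separated molecules, rises by 7.4 kcal/mol; both barriers are in electronic energy in the gas phase.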